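`C/[C:4]([C:1]#N)=[C:7](\C)[O:9]O`

Four atoms make up the ring in which the bonds change: C1, C4, C7 and O9. In the reactant `C/[C:4]([C:1]#N)=[C:7](\C)[O:9]O` three sides of this ring are already bonds. C1 is the carbon of the cyano group and is attached to C4. C4 is joined to C7 by the double bond of the alkene, and each of these two carbons also carries a methyl group. C7 holds O9, the inner oxygen of the hydroperoxy group. The fourth side, between O9 and C1, is open in the reactant.

The products are `C[C:4]#[C:7]C` and `N#[C:1][O:9]O`. Reading one set of structures against the other gives the list of changes. O9-C1 forms. C4-C1 breaks. C7-O9 breaks. The link C7-C4, drawn double in the reactant, is drawn triple in the alkyne. The cyano group and the hydroperoxy group thus leave the two alkene carbons joined to each other, and the carbon chain that stays is an alkyne with a methyl group at each end.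

Three questions are open. How high is the barrier of such an exchange within a ring of four atoms? Where on the path does the transition state lie? Do the bonds change in one stage, and in which order?

Two conventions come before any number. For the energies, what follows is electronic energy at B3LYP-D3(BJ)/def2-SVP in the gas phase wherever nothing else is named, with each barrier counted from the minimum at the reactant end of the path. For the bonds, the charges are IAO charges and the bond orders are of Wiberg's kind, in the IAO basis.

The place to start is the reactant end of the path, where the thing to look at is the distance across the open side of the ring and the state of the two bonds that are to break: at 2% of the stretch of the path in which the bonds change the electronic energy at B3LYP-D3(BJ)/def2-SVP in the gas phase is 28.4 kcal/mol above the minimum at the reactant end of the path, with O9-C1 at 2.17 Å (bond order 0.06), C4-C1 at 1.44 Å (1.07), C7-O9 at 1.45 Å (0.97).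

The next thing to look for is the top of the profile. In the computed path, the transition state comes at 51% of the stretch of the path in which the bonds change, and judged by how far the bond changes have come, the transition state is central. The optimised saddle point stands for a barrier of 85.5 kcal/mol in electronic energy above the minimum at the reactant end of the path at B3LYP-D3(BJ)/def2-SVP in the gas phase. A single-point energy on the same geometry yields a barrier of 89.3 kcal/mol in electronic energy above the minimum at the reactant end of the path at ωB97M-V/def2-TZVP//B3LYP-D3(BJ)/def2-SVP in the gas phase.

Now the sequence of the bond changes. As to the shape of the profile, the path has a single stage. Within it, along the path O9-C1 changes before C4-C1, and along the path C7-O9 changes before C4-C1. The midpoints locate this on the path: O9-C1 is half changed at 43% of the stretch of the path in which the bonds change, C7-O9 is half changed at 40% of that stretch and C4-C1 is half changed at 73% of that stretch.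

What remains is the product end, where the same three contacts of the ring are to be read again, now with the two fragments in view: at 100% of the stretch of the path in which the bonds change the electronic energy at B3LYP-D3(BJ)/def2-SVP in the gas phase is 67.6 kcal/mol above the minimum at the reactant end of the path, with O9-C1 at 1.31 Å (bond order 1.13), C4-C1 at 2.27 Å (0.11), C7-O9 at 2.52 Å (0.02).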